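I begin with the forecaster's first thought, on seeing this step: `CO[C@H:3]1C[C@H]2[C@@](F)([C@H]2[C@]1(N)C(O)=O)C(O)=O.C1(=O)c2ccccc2C([N:1]1[O:4])=O>>[C@H]12[C@@](F)(C(=O)O)[C@@H]2C[C:3]([C@]1(C(=O)O)N)OC.O=C1c2c(C(=O)[N:1]1[OH:4])cccc2`.

The forecaster was shown the drawings, the bonds that change, the method and what was asked, but no number.

Read left to right, the step is a hydrogen atom transfer to the phthalimide N-oxyl radical.

C3 carries the methoxy group and H3. O4 sits on N1. The forecaster thought that the electrophilic oxyl radical would favour this site. The forecaster reasoned that the lone pair on the methoxy oxygen would stabilise the developing radical and the partial positive charge at C3.

I commit to that and look at the neighbours. The next ring carbon holds an amino group and a carboxylic acid group. The forecaster argued that the acid group would withdraw electron density and partly offset that stabilisation. The forecaster reasoned that the amino group would be unable to delocalise the radical at C3. A cyclopropane is fused to the five-membered ring, and it bears a fluorine and a second acid group. These groups should add only a mild inductive penalty.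

Now the two bonds. C3-H3 breaks and H3-O4 forms. The forecaster judged the new oxygen-hydrogen bond to be somewhat weaker than the activated carbon-hydrogen bond. The step should therefore be mildly endothermic, with a slightly late transition state. The forecaster pictured the transferring hydrogen nearly between the heavy atoms. It expected C3-H3 to be stretched and H3-O4 to be slightly shorter than C3-H3.

I move to the height of the barrier. The forecaster expected the loss of zero-point energy in the stretching mode to lower it. It thought that tightening of the soft modes would raise the free energy by a small amount. It reasoned that inductive withdrawal from the neighbouring groups would push the barrier slightly higher.

Now I turn to the calculation: barriers are counted from the complex of the two partners, as gas-phase free energy (298 K, 1 atm, Grimme's treatment of low modes).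

Behind structures and energies stands OrbMol v2 (a neural network potential). The potential imitates ωB97M-V with def2-TZVPD. A small network trained on similar steps at the potential's target DFT level corrected the electronic energies.

What is the barrier? The calculation comes to a barrier of 16.9 kcal/mol, and the blind forecast of 15.0 kcal/mol for the barrier came out 1.9 kcal/mol too low. The start is one located arrangement of the partners, in one conformer, which need not be the lowest.

Now the lengths. O4 stays on N1 on both sides of the step. For N1-O4 the computed structures have N1-O4 measuring 1.25 Å at the path's reactant end, an N1-O4 distance of 1.32 Å at the transition state and an N1-O4 distance of 1.36 Å at the path's end.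

Next is C3-H3, the bond that breaks. The reactant has C3-H3 at 1.10 Å at the path's start. The saddle point has C3-H3 measuring 1.31 Å. The forecast of 1.31 Å for C3-H3 turned out right to the printed digit.

Then comes H3-O4, the bond that forms. The product has H3-O4 at 0.98 Å at the product end of the path. The computed saddle point shows H3-O4 measuring 1.28 Å. The forecast of 1.21 Å for H3-O4 came out 0.07 Å too short. Not drawn is a hydrogen bond at all three points, from a hydroxyl hydrogen that stays on its atom to a carbonyl oxygen (two bonds from N1). Thermal terms were taken from the uncorrected potential.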